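`C1CC1N=[C:4]=[N:9]C1CC1.[O:8]=[CH:7][OH:5]`

What can I read off the drawing of this step, molecule by molecule, and which bonds are new on the product side?

Start at the reacting atoms: C4 carries N9 and a second nitrogen, each of these nitrogens bears a cyclopropyl group, and in the acid C7 bears O8, O5 and one hydrogen, with H5 on O5: `C1CC1N=[C:4]=[N:9]C1CC1.[O:8]=[CH:7][OH:5]>>C1CC1/N=[C:4](/[NH:9]C1CC1)[O:8][CH:7]=[O:5]`. As drawn, from left to right, this step is an addition of a carboxylic acid to a carbodiimide over a ring of six, giving the O-acylisourea.

Two molecules stand on the left. The carbodiimide has two double bonds at C4, one to N9 and one to the second nitrogen. Formic acid has O8 double-bonded to C7 and O5 single-bonded to C7. One molecule stands on the right. Two bonds form, N9-H5 and C4-O8, and O5-H5 breaks: H5 passes from O5 to N9. N9-C4 drops to a single bond, O8-C7 drops to a single bond, and C7-O5 rises to a double bond. In the product, C4 has three neighbours: O8, N9 and the second nitrogen, the last of them double-bonded. N9 carries the former H5 beside its cyclopropyl group. C7 and O5 now make up a formyl group, and O8 links that group to C4.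

By reaction energy is meant the difference between the separate, relaxed molecules of the two sides; one set of geometries, optimised at B3LYP-D3(BJ)/def2-SVP, serves both levels; all energies are electronic energies in the gas phase. For this step the calculation gives a reaction energy of -15.1 kcal/mol at B3LYP/def2-SVP and of -20.3 kcal/mol at B3LYP-D3(BJ)/def2-SVP: the reaction energy shifts by -5.2 kcal/mol. Among the 71 steps counted for this class, the same change of level shifts the reaction energy by -5.4 kcal/mol in the median, by -6.2 kcal/mol to -4.8 kcal/mol in eight of ten; not among those counted, this step lies inside that span. For a further step in this class, its reaction energy at B3LYP/def2-SVP less 5.4 kcal/mol stands for the one at B3LYP-D3(BJ)/def2-SVP, give or take 0.8 kcal/mol (how far that span reaches from its median); it is the shift's spread that the margin measures: how near either level comes to the true value is another matter. Worked on this step, -15.1 kcal/mol less 5.4 kcal/mol makes -20.5 kcal/mol, against -20.3 kcal/mol at B3LYP-D3(BJ)/def2-SVP; the difference, 0.2 kcal/mol, is inside the margin; taken over unchanged, the value at B3LYP/def2-SVP would lie 5.2 kcal/mol from the one at B3LYP-D3(BJ)/def2-SVP.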